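`C(F)(F)(F)c1cc(C(F)(F)F)cc(c1)CNC(=O)[C@@]1(C[C@@H](CC1)[NH:2][C@H:6]1[CH2:4][CH2:3][O:5][C@H:8]([CH3:1])[CH2:7]1)C(C)C`

The ring C8-C7-C6-C4-C3-O5 is the part that moves in `C(F)(F)(F)c1cc(C(F)(F)F)cc(c1)CNC(=O)[C@@]1(C[C@@H](CC1)[NH:2][C@H:6]1[CH2:4][CH2:3][O:5][C@H:8]([CH3:1])[CH2:7]1)C(C)C`. The step is a tetrahydropyran ring leaving its chair. The ring oxygen O5 is bonded to C3 and C8, and C3, C4 and C7 are methylene carbons. A neural network potential named OrbMol v2 supplied both energies and geometries. C8 stands beside O5 and carries the methyl group C1, while C6 lies across the ring from O5 and carries the amine nitrogen N2. The methylene carbon C7 stands between these substituted carbons, each of which keeps a hydrogen and is a stereocentre. The configurations at C6 and C8 stay as drawn throughout the motion. Through N2 the ring hangs on a cyclopentane, whose quaternary carbon bears an isopropyl group and an amide. The amide nitrogen holds a benzyl group with trifluoromethyl groups at both meta positions. All of this lies outside the folding ring and travels with N2 as a passenger. The motion turns the bonds C7-C6, C6-C4 and C4-C3 and the bonds at O5, and every ring atom shares in it.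

The drawing leaves several matters open. Where do C1 and N2 point in the starting chair? Which form does the ring reach on leaving it? How much pucker does the ring carry along the way? What does the passage cost?

In the chair, C1 on C8 is equatorial and N2 on C6 is axial. The ring begins as a chair and ends as a twist-boat. At the top of the barrier the total pucker of the ring comes to 0.58 Å; it is 0.56 Å in the chair and 0.77 Å in the twist-boat. The potential stands in for ωB97M-V/def2-TZVPD. The energies that follow all belong to this single path through the ring. The zero is the starting form, with gas-phase electronic energy, unless said otherwise. The path crosses a saddle point 9.1 kcal/mol above the start in electronic energy, and the same passage carries a barrier of 9.0 kcal/mol in free energy at 298 K, low modes treated after Grimme. The path was followed from a single starting conformer. The second minimum sits 3.7 kcal/mol above the first in electronic energy. In free energy at 298 K the end lies at 3.9 kcal/mol against the start. The twist-boat minimum faces 5.4 kcal/mol in electronic energy for the reverse step. The step ends before the other chair, which was not computed. Does an axial group at the start settle which chair lies lower? A chair with an axial group need not be the lower of the ring's two chairs.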